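A: Take the reactant as drawn, `CC(C)(C)[C:4]1=[CH:5][C@H:7]2O[C@@H:9]1[CH:8]=[CH:3]2`. The tert-butyl group sits on C4, which carries the double bond to C5. C4 is joined to the bridgehead C9, and C5 to the other bridgehead, C7. One oxygen links C7 and C9. C8 hangs on C9, C3 hangs on C7, and a second double bond joins C8 and C3.

B: And the whole step?

A: The whole step runs `CC(C)(C)[C:4]1=[CH:5][C@H:7]2O[C@@H:9]1[CH:8]=[CH:3]2>>CC(C)(C)[c:4]1[cH:5][cH:7]o[cH:9]1.[CH:3]#[CH:8]`. C7-C3 and C9-C8 break. C7-C5 and C4-C9 rise to double bonds, C5-C4 drops to a single bond, and C8-C3 becomes a triple bond. The product `CC(C)(C)c1ccoc1` has a five-membered ring and keeps the tert-butyl group, and `C#C` leaves.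

A: The step drawn here, read from left to right, is a retro-Diels-Alder loss of an alkyne from a 7-oxanorbornadiene to a furan.

B: The two breaking bonds have different neighbours. C9 is joined to the carbon with the tert-butyl group, while C7 is joined to C5, which carries a hydrogen. How high is the saddle point for breaking this pair, and from where do we count?

A: Fix the convention: barriers are counted from the reactant at its lowest located minimum; unless something else is named they are given in electronic energy, in the gas phase, at ωB97M-V/def2-TZVP//B3LYP-D3(BJ)/def2-SVP. The step has a barrier of 42.5 kcal/mol in electronic energy above the reactant at its lowest located minimum at ωB97M-V/def2-TZVP//B3LYP-D3(BJ)/def2-SVP in the gas phase.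

B: One molecule enters the step, so there are no two partners to separate. What does the count give from the minimum at the reactant end of the path, a starting point of its own?

A: Here the step has a barrier of 42.5 kcal/mol in electronic energy above the minimum at the reactant end of the path at ωB97M-V/def2-TZVP//B3LYP-D3(BJ)/def2-SVP in the gas phase.

B: Keep the same geometries and change the level. What comes out?

A: In the calculation, the barrier in electronic energy above the reactant at its lowest located minimum in the gas phase, always with the saddle point and the minima on both sides as optimised at B3LYP-D3(BJ)/def2-SVP, comes to 37.5 kcal/mol at B3LYP-D3(BJ)/def2-SVP, 36.0 kcal/mol at B3LYP-D3(BJ)/def2-TZVP, 43.2 kcal/mol at ωB97X-D/def2-TZVP and 42.5 kcal/mol at ωB97M-V/def2-TZVP.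

B: How does each shift look against the level on which the geometries were optimised?

A: Two shifts can be set beside it. In electronic energy in the gas phase, the change from B3LYP-D3(BJ)/def2-SVP to B3LYP-D3(BJ)/def2-TZVP//B3LYP-D3(BJ)/def2-SVP lowers the barrier, counted from the reactant at its lowest located minimum, by 1.4 kcal/mol. Next, in electronic energy in the gas phase, the change from B3LYP-D3(BJ)/def2-SVP to ωB97X-D/def2-TZVP//B3LYP-D3(BJ)/def2-SVP raises the barrier, counted from the reactant at its lowest located minimum, by 5.7 kcal/mol.

B: And where does the step lead?

A: The step has a reaction energy of 10.7 kcal/mol in electronic energy between the minima at the two ends of the path at B3LYP-D3(BJ)/def2-SVP in the gas phase. The calculation also gives a reaction energy of 13.0 kcal/mol in electronic energy between the minima at the two ends of the path at ωB97M-V/def2-TZVP//B3LYP-D3(BJ)/def2-SVP in the gas phase.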